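How far, and which way, is the barrier of this step corrected, and what margin do I keep for a further step of its class?

Let us begin with the groups on the reacting atoms, which can all be read off the drawing: `[H]/N=C\[N@H+:4]([O-:6])[CH3:1]>>[H]/N=C\[NH:4][O:6][CH3:1]`. This step is classed by the bonds that change in it: a carbon-oxygen bond forms and a carbon-nitrogen bond breaks; the other members are steps that start from one molecule, taken from a public data set and computed anew, that share this pattern. Membership goes by the changing bonds and by which of them share an atom, not by what else the molecule bears; the largest member has 10 non-hydrogen atoms.

The reactant is an open-chain molecule with its two formal charges on neighbouring atoms, and its net charge is zero. N4 carries the positive charge and bears four groups: a hydrogen, the methyl carbon C1, the oxygen O6 and an imine carbon. That imine carbon has one hydrogen and a double bond to a further nitrogen, which has a hydrogen of its own. O6 carries the negative charge and is bonded to N4 alone. C1 has three hydrogens and is bonded to N4 alone, so C1 and O6 are two atoms attached to the same nitrogen. C1-N4 breaks and C1-O6 forms, and these two are all the bonds that change. In the product, `[H]/N=C\[NH:4][O:6][CH3:1]`, O6 is a neutral oxygen bearing the methyl group and N4, and N4 is a neutral nitrogen bearing its hydrogen, O6 and the imine carbon.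

Measured from the minimum at the reactant end of the path, the two barriers share one level, B3LYP-D3(BJ)/def2-SVP in the gas phase, which also gave geometries and harmonic frequencies; in this class one molecule passes through the saddle point. The zero-point energy is the vibrational energy left at absolute zero; the saddle point's share less the starting point's is added to the electronic barrier. This step has an electronic barrier of 54.8 kcal/mol; with zero-point energy it stands at 52.5 kcal/mol: a correction of -2.3 kcal/mol. -2.1 kcal/mol is the median correction over 137 of the class's steps, and -2.7 kcal/mol to -0.9 kcal/mol holds four in five of them; the step told here lies inside that range. To estimate a further step of this class, take 2.1 kcal/mol off its electronic barrier and expect to be within 1.2 kcal/mol, as for at least four in five counted steps. The rule's answer for this step is 52.7 kcal/mol, the calculated barrier 52.5 kcal/mol; they part by 0.2 kcal/mol: inside the margin.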